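`C[Si](C)(C)[CH:4]=[N+:9]=[N-:7].N#CC[C:2]#[CH:6]>>C[Si](C)(C)[C@@H:4]1[N:9]=[N:7][CH:6]=[C:2]1CC#N`

`C[Si](C)(C)[CH:4]=[N+:9]=[N-:7].FC(F)[C:2]#[CH:6]>>C[Si](C)(C)[C@@H:4]1[N:9]=[N:7][CH:6]=[C:2]1C(F)F`

The two reactions shown share their class: either one, taken from left to right as drawn, is a 1,3-dipolar cycloaddition of a diazo compound to an alkyne.

Same diazo compound on the left-hand side of both: C4 carries a trimethylsilyl group and a hydrogen and is double-bonded to N9, and N9 is double-bonded to the terminal N7, with a positive formal charge on N9 and a negative one on N7. Beside it stands a terminal alkyne, C2 triple-bonded to C6, with a hydrogen on C6. In the cyanomethyl member C2 bears a cyanomethyl group; in the difluoromethyl member it bears a difluoromethyl group. The right-hand side of each is a single molecule, a five-membered ring of C4, N9, N7, C6 and C2, with no formal charges. Two new bonds close that ring: C4-C2 forms and N7-C6 forms. The C4-N9 double bond drops to a single bond, and C2-C6, triple on the left, is a double bond on the right. The changed group sits directly on C2, an atom whose bonds change, on both sides: on the alkyne carbon at the left, on the ring carbon between C4 and C6 at the right. In the cyanomethyl member a methylene carbon is the atom on C2, and the cyano group stands one atom further off. In the difluoromethyl member the carbon on C2 holds both fluorines.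

A difference of 1.0 kcal/mol or less is too close to call; above that, the lower reaction energy is the more negative or less positive one; a reaction energy is, for both members, the difference between the separate, relaxed molecules of the two sides, left-hand side subtracted from right-hand side; structures are not part of the comparison: reactants and products are the gas-phase ones in both media; the reaction energies compared are electronic ones, from the single level B3LYP-D3(BJ)/def2-SVP.

In the gas phase the cyanomethyl member shows a reaction energy of -58.4 kcal/mol, the difluoromethyl member one of -62.7 kcal/mol: a difference of 4.3 kcal/mol, and the difluoromethyl member lies lower.

The cyanomethyl member's reaction energy in a conductor-like polarizable continuum model of acetonitrile amounts to -60.5 kcal/mol, the difluoromethyl member's to -64.2 kcal/mol; the difluoromethyl member's reaction energy is the lower of the two, by 3.7 kcal/mol.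

Subtracting the cyanomethyl member's reaction energy from the difluoromethyl member's gives the energy of a formal exchange: the difluoromethyl member's reaction forwards, the cyanomethyl member's backwards.

The shifts from the gas phase to the conductor-like model of acetonitrile are -2.1 kcal/mol (the cyanomethyl member) and -1.5 kcal/mol (the difluoromethyl member); the difference between the two changes by 0.6 kcal/mol, from -4.3 kcal/mol to -3.7 kcal/mol.

The count for this class covers 329 pairs built from 315 reactions: a reaction energy shifts by 1.0 kcal/mol in the median, a difference by 0.6 kcal/mol (sizes only); eight in ten differences change by 1.6 kcal/mol at most; for the 261 pairs that can be ranked in the gas phase, the ranking in the conductor-like model of acetonitrile is the same in 227, reversed in none and too close to call in 34; that count includes this pair.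

For a pair of the class that was not counted, no correction is applied: the difference in the gas phase is taken over in the conductor-like model of acetonitrile, and eight times out of ten that misses by 1.6 kcal/mol or less; the ranking is kept in 227 of 261 ranked pairs; the 0.6 kcal/mol of a difference compares with 1.0 kcal/mol for a reaction energy on its own: larger, though not double; the counts compare one setting with the other and give no verdict on the continuum model.

This pair's own difference changes by 0.6 kcal/mol between the two settings, within the rule's 1.6 kcal/mol; and the difluoromethyl member keeps the lower reaction energy from the gas phase to the conductor-like model of acetonitrile.

How often such an estimate holds was counted on some computed cases of the class; for further cases it may hold less often.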